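`CC[N+:9](=[CH2:3])[O-:6].C[C:5](C)=[CH:7]CC#N`

If we trade the cyanomethyl group on C7 for an ethyl group, what happens to the barrier? Let us put the cyanomethyl reaction on the board: `CC[N+:9](=[CH2:3])[O-:6].C[C:5](C)=[CH:7]CC#N>>CC[N:9]1[CH2:3][C:5](C)(C)[C@@H:7](CC#N)[O:6]1`. On one side stands the dipole `[CH2:3]=[N+:9]([O-:6])CC`, with C3 bonded to N9 and N9 bonded to O6. On the other stands the alkene `C[C:5](C)=[CH:7]CC#N`: C5 carries two methyl groups and C7 carries the cyanomethyl group. For the ethyl member we keep the dipole and swap in the alkene `CC[CH:7]=[C:5](C)C`. Both groups begin with a methylene carbon on C7; cyanomethyl ends in a cyano group, ethyl in a methyl group.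

Now we read off what must happen. C3-C5 forms and O6-C7 forms. C3-N9 drops to a single bond, and C5-C7 drops to a single bond. A ring of five atoms closes, giving `CC[N:9]1[CH2:3][C:5](C)(C)[C@@H:7](CC#N)[O:6]1` in one member and `CC[C@H:7]1[O:6][N:9](CC)[CH2:3][C:5]1(C)C` in the other. The group that we changed sits directly on C7, an atom that gains a bond to O6.

That leaves us with some open questions. How large is the effect on the barrier? Does anything differ between the two transition states? And does the change reach the end of the step?

We begin with the energy. Here the level is ωB97M-V/def2-TZVP//B3LYP-D3(BJ)/def2-SVP in the gas phase, energies are told in electronic energy and a barrier is measured from the separated molecules, save where something else is named. From the cyanomethyl member to the ethyl member the barrier in electronic energy above the separated molecules at ωB97M-V/def2-TZVP//B3LYP-D3(BJ)/def2-SVP in the gas phase goes up by 1.1 kcal/mol, from 15.4 kcal/mol to 16.5 kcal/mol.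

Now we look at each saddle point. In the cyanomethyl member the reacting atoms form a ring of five atoms, endo with cyanomethyl as the reference group. In the ethyl member they form a ring of five atoms, endo with ethyl as the reference group.

The bond to ask about next is O6-C7, at the carbon that carries the group. Then comes C3-C5, at the other alkene carbon. By bond order is meant the Wiberg bond order in the IAO basis, at B3LYP-D3(BJ)/def2-SVP. How far has each bond come in each member, and how evenly? The two members are about the same in the mean share of their change in bond order that the two forming bonds have made, the share of its change in bond order that C3-C5 has made, the share of its change in bond order that O6-C7 has made and the synchronicity, all at the transition state.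

Where on the path do these saddle points lie? In the calculation, the transition state is early in both members.

And where does the step end? The reaction energy in electronic energy between the separate, relaxed molecules of the two sides at ωB97M-V/def2-TZVP//B3LYP-D3(BJ)/def2-SVP in the gas phase for the cyanomethyl member, -36.3 kcal/mol, and that for the ethyl member, -35.9 kcal/mol, are about the same.

Back to the barrier for a final look: the barrier in electronic energy above the separated molecules at B3LYP-D3(BJ)/def2-SVP in the gas phase for the ethyl member, 10.5 kcal/mol, is higher than that for the cyanomethyl member, 9.4 kcal/mol.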